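`CC(C)/[CH:8]=[S+:6]/[O-:7].c1coc([CH:4]=[CH2:1])n1>>CC(C)[C@@H:8]1[S:6][O:7][C@@H:4](c2ncco2)[CH2:1]1`

`CC(C)/[CH:8]=[S+:6]/[O-:7].O=C[CH:4]=[CH2:1]>>CC(C)[C@H:8]1[S:6][O:7][C@H:4](C=O)[CH2:1]1`

Each of the two reactions drawn here, read from left to right, is a 1,3-dipolar cycloaddition of a sulfine (a thiocarbonyl oxide) to an alkene.

Both the oxazol-2-yl member and the formyl member start from the same sulfine: carbon C8, carrying an isopropyl group and one hydrogen, is double-bonded to the positively charged sulfur S6, which holds the negatively charged oxygen O7. Each alkene has a terminal methylene carbon, C1, double-bonded to C4, and C4 carries one hydrogen and the one group that differs. In the oxazol-2-yl member, that group is a five-membered ring of one oxygen, one nitrogen and three carbons, attached through the carbon between oxygen and nitrogen. In the formyl member, it is an aldehyde group, attached through its carbon. The bond changes are alike for both reactions: C8-C1 forms and O7-C4 forms. C8-S6 drops to a single bond, C1-C4 drops to a single bond, and no bond is drawn as breaking. The changed group sits directly on C4, a reacting atom that takes on the new bond to O7. Each product is a saturated five-membered ring of one sulfur, one oxygen and three carbons. Going round it from sulfur, the atoms are S6, O7, C4, C1 and C8. The formal charges on sulfur and oxygen are gone, the isopropyl group stays on C8, and the changed group stays on C4.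

The geometries come from B3LYP-D3(BJ)/def2-SVP for both levels; gaps of 1.0 kcal/mol or less are left uncalled; for either member a barrier is the height above the separated molecules; the barriers are told in electronic energy, in the gas phase. The members are compared by their exo transition states, and the endo ones are left out. The oxazol-2-yl member comes to a barrier of 4.3 kcal/mol at B3LYP-D3(BJ)/def2-SVP, the formyl member to one of 4.6 kcal/mol; at 0.3 kcal/mol apart the two are too close to call. At B3LYP-D3(BJ)/def2-TZVP the barrier is 12.8 kcal/mol for the oxazol-2-yl member and 14.0 kcal/mol for the formyl member: the two lie 1.2 kcal/mol apart, and the oxazol-2-yl member has the lower barrier. The oxazol-2-yl member's barrier moves by +8.5 kcal/mol from B3LYP-D3(BJ)/def2-SVP to B3LYP-D3(BJ)/def2-TZVP, the formyl member's by +9.4 kcal/mol; the gap between the two, counted as the formyl member's barrier less the oxazol-2-yl member's, changes from +0.3 kcal/mol to +1.2 kcal/mol, by 0.9 kcal/mol. For the 436 pairs counted in this class, which 356 reactions make up, the median size of a barrier's move is 9.1 kcal/mol, that of a gap's move 0.9 kcal/mol; 1.5 kcal/mol or less holds for eight of ten gaps; where the gap is called at B3LYP-D3(BJ)/def2-SVP, in 297 pairs, the order holds at B3LYP-D3(BJ)/def2-TZVP in 243, turns in none and is too close to call in 54; this pair is among those counted. If a further pair of this class is in question, the gap at B3LYP-D3(BJ)/def2-TZVP is estimated as the gap at B3LYP-D3(BJ)/def2-SVP, plus or minus 1.5 kcal/mol in eight cases of ten; a single barrier is another matter: its median move, 9.1 kcal/mol, is at least twice the gap's, 0.9 kcal/mol; these numbers leave aside how near either level comes to the truth. This pair's own move of the gap, 0.9 kcal/mol, lies within the 1.5 kcal/mol of eight in ten; at B3LYP-D3(BJ)/def2-SVP the two are too close to call; at B3LYP-D3(BJ)/def2-TZVP the oxazol-2-yl member has the lower barrier.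

How often such an estimate holds was counted on some computed cases of the class; for further cases it may hold less often.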